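Which groups sit on the reacting atoms of `C[Si:8](C)(C)[C:6](c1cc(F)cc(F)c1)=[O:9]>>C[Si:8](C)(C)[O:9][C:6]c1cc(F)cc(F)c1`? Silicon, Si8, carries three methyl groups and is bonded to the carbonyl carbon C6. Besides Si8, C6 carries the doubly bonded oxygen O9 and a phenyl ring. That ring bears two fluorines, at the two positions meta to C6, with one ring carbon between them; its other three free ring positions carry hydrogen. O9 bears nothing beyond C6.

As drawn, from left to right, this step is a 1,2-shift of silicon from carbon to oxygen in an acylsilane.

Does anything enter or leave? One molecule stands on each side of the arrow, and the two sides hold the same atoms, so reactant and product are isomers. Neither side carries a formal charge.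

Which bonds change, and between which atoms? One bond forms and one breaks. Si8-O9 forms, a new bond between the silicon and the oxygen. Si8-C6 breaks. C6-O9 drops to a single bond.

Which parts stay as they are? The three methyl groups remain on silicon on both sides of the arrow. The phenyl ring remains on C6, and its two fluorines keep their positions. None of the six ring carbons changes its partners.

What is new in the product, `C[Si:8](C)(C)[O:9][C:6]c1cc(F)cc(F)c1`? O9 now bears two groups, the trimethylsilyl group and C6. C6 bears two substituents as drawn, O9 and the ring, and is a divalent carbon with no hydrogen on it.

Both barriers are electronic energies in the gas phase, counted from the reactant at its lowest located minimum, on geometries from B3LYP-D3(BJ)/def2-SVP. The barrier of this step: 29.7 kcal/mol at M06-2X/def2-TZVP; 29.3 kcal/mol at ωB97M-V/def2-TZVP; the move, -0.4 kcal/mol. Eight of ten of the 41 steps of its class computed alike show a move between -0.5 kcal/mol and 0.0 kcal/mol, with a median of -0.2 kcal/mol: this step lies inside that span. The class's median move, -0.2 kcal/mol, is small: what counts on a next step of this class computed alike is the allowance: the barrier at M06-2X/def2-TZVP with the median added came within 0.3 kcal/mol of the barrier at ωB97M-V/def2-TZVP in eight of ten or more of these steps. On this step itself 29.7 kcal/mol with the median added gives 29.5 kcal/mol, 0.2 kcal/mol from the 29.3 kcal/mol at ωB97M-V/def2-TZVP: within that allowance; taken as it is, the barrier at M06-2X/def2-TZVP misses that at ωB97M-V/def2-TZVP by 0.4 kcal/mol; this step is one of the 41 steps counted.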